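`CC(C)/[C:6](C)=[S+:3]/[O-:9].N#C[C:8]#[C:2]C#N>>CC(C)[C@@:6]1(C)[S:3][O:9][C:2](C#N)=[C:8]1C#N`

`C/[C:6](c1c(F)c(F)c(F)c(F)c1F)=[S+:3]\[O-:9].N#C[C:8]#[C:2]C#N>>C[C@@:6]1(c2c(F)c(F)c(F)c(F)c2F)[S:3][O:9][C:2](C#N)=[C:8]1C#N`

As drawn, from left to right, either reaction is a 1,3-dipolar cycloaddition of a sulfine (a thiocarbonyl oxide) to an alkyne.

The alkyne is the same in both reactions: C8 and C2 are joined by a triple bond, and each of these two carbons bears one cyano group. The reacting core of the sulfine is also the same. C6 is doubly bonded to S3, S3 carries O9, and the drawing places a formal positive charge on S3 and a formal negative charge on O9. In the isopropyl member and in the pentafluorophenyl member alike, C6 also bears a methyl group.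

In both reactions two bonds form, C6-C8 and O9-C2, and the sulfine's three atoms C6, S3 and O9 thereby bridge the two alkyne carbons. C6-S3 drops to a single bond, C8-C2 becomes a double bond, and the formal charges on S3 and O9 are absent from the drawn products.

The one group that is changed stands directly on C6, an atom that gains a bond. In the isopropyl member it is an isopropyl group, attached through its central carbon. In the pentafluorophenyl member it is a six-carbon ring with fluorine on five of its carbons, attached through the sixth.

Each product is a five-membered ring that runs from C6 through S3, O9, C2 and C8 and closes back on C6. Both cyano groups remain on the ring, and C6 becomes a stereocentre bearing the methyl group and the changed group.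

Both members' barriers are counted from the separated molecules; the barriers are told at B3LYP-D3(BJ)/def2-SVP, in the gas phase, all of them; which barrier is the lower is said only for gaps over 1.0 kcal/mol; the geometries come from B3LYP-D3(BJ)/def2-SVP for both kinds of energy, the harmonic frequencies from the same level; a zero-point-corrected energy holds the electronic energy and the zero-point energy of the harmonic vibrations.

In electronic energy the barrier is 7.7 kcal/mol for the isopropyl member and 8.8 kcal/mol for the pentafluorophenyl member; between the two lies a gap of 1.1 kcal/mol, the isopropyl member being the lower.

In the zero-point-corrected energy the calculation gives 8.4 kcal/mol for the isopropyl member and 9.4 kcal/mol for the pentafluorophenyl member: the two lie 1.0 kcal/mol apart, too close to call.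

From electronic energy to the zero-point-corrected energy the isopropyl member's barrier moves by +0.7 kcal/mol and the pentafluorophenyl member's by +0.6 kcal/mol: the gap (the pentafluorophenyl member's barrier less the isopropyl member's) goes from +1.1 kcal/mol to +1.0 kcal/mol and so moves by 0.1 kcal/mol.

With 562 pairs of 457 reactions of this class counted, the sizes of the moves have these medians: 1.0 kcal/mol for a barrier, 0.1 kcal/mol for a gap; for eight of ten gaps the move is 0.3 kcal/mol or less; among the 276 pairs with a called gap in electronic energy the order is the same in the zero-point-corrected energy for 256, the other way round for none and too close to call for 20; this pair is among those counted.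

As for a further pair of this class, take the gap in electronic energy as the estimate of the gap in the zero-point-corrected energy, usually to within 0.3 kcal/mol; the barriers themselves move at least twice as far: 1.0 kcal/mol in the median against 0.1 kcal/mol; what is counted is how the change of the kind of energy carries through a pair, not the error of the harmonic treatment.

This pair's gap moves by 0.1 kcal/mol, within the 0.3 kcal/mol that eight of ten keep; and the order that is called in electronic energy cannot be called in the zero-point-corrected energy.

How often such an estimate holds was counted on some computed cases of the class; for further cases it may hold less often.

Oxidised sulfur needs a larger basis than def2-SVP. The electronic barriers are better taken from ωB97M-V/def2-TZVP, which on the same geometries gives 16.9 kcal/mol for the isopropyl member and 18.1 kcal/mol for the pentafluorophenyl member.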